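I start from the drawn step: `[Au+:2]<-1(<-[C:5]2N(CCN2c2c(C)cc(C)cc2C)c2c(cc(cc2C)C)C)<-[C:4](c2c([NH2:1])ccc(-c3cc4sc(C(OC)=O)c(N)c4nc3)c2)#[C:3]1C>>[Au:2]([C:4]1=[C:3](C)[NH2+:1]c2ccc(-c3cnc4c(N)c(sc4c3)C(OC)=O)cc12)<-[C:5]1N(CCN1c1c(C)cc(cc1C)C)c1c(C)cc(C)cc1C`. In the drawing C3-N1 forms while Au2-C3 breaks. What happens here is the attack of an ortho heteroatom on an aryl alkyne bound to gold. At the start Au2 bears a dimesityl imidazolidinylidene carbene. Its carbene carbon is C5. A neural network potential named OrbMol v2 yielded the energies and geometries. Gold holds the alkyne side-on through C3 and C4. C3 carries a methyl group. C4 sits on a benzene ring, and N1 sits ortho to it on that ring. The whole carries a single positive charge in all, and the counterion was left out. This is a single step of the cycle, from a complex treated as formed. After the step, gold sits on C4 and N1 carries two hydrogens in a five-membered ring.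

The forecaster was given the drawing, the kind of step, the method and a note on the starting form, and no number. The forecaster reasoned that the cationic gold, held by a strongly donating saturated carbene, pulled electron density from the alkyne and made it electrophilic. It took the methyl group on C3 as support for positive charge at that carbon, with the aryl group on C4 keeping the gold as a vinyl sigma bond. It judged N1 a neutral aniline nitrogen, its nucleophilicity trimmed by the electron-poor ester unit para to it. It saw an awkward endo closure of the five-membered ring, and it counted that geometric strain and the partial loss of aniline conjugation toward a moderate barrier. It weighed the new carbon-nitrogen and gold-vinyl bonds against a charge left on an ammonium-type nitrogen with no base present, and it settled on a mild release of energy. It placed the saddle point slightly early to central, with the gold already slid most of the way toward C4.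

I turn to the calculation. OrbMol v2 aims to copy ωB97M-V/def2-TZVPD, and a small network taught at this level on similar steps corrected the electronic energies. Energies come first for me. Gas-phase electronic energy is meant, measured from the starting minimum, if nothing else is said. I find a saddle point 13.8 kcal/mol above the start in electronic energy. The path was traced from one initial conformer. The forecast of 14.0 kcal/mol for the barrier in electronic energy ended up 0.2 kcal/mol too high. The end lies 5.7 kcal/mol below the start in electronic energy. For end minus start in electronic energy the forecast was -7.0 kcal/mol, 1.3 kcal/mol too low. I also get 19.5 kcal/mol in electronic energy for the reverse step. Zero-point energy is left out of the electronic energies. Thermal terms stem from the uncorrected potential. Next I read 14.6 kcal/mol as the free energy of activation at 298 K and one atmosphere (low modes treated after Grimme). The free energy of the step at 298 K comes to -1.1 kcal/mol. Where does the saddle point sit? C3-N1 goes from 2.30 Å in the transition structure to 1.52 Å after the step. The guess of 2.00 Å for C3-N1 in the transition structure lay 0.30 Å too short. Au2-C3 runs from 2.25 Å through 2.71 Å in the transition structure to 3.07 Å. On Au2-C3 in the transition state the forecaster said 2.75 Å, which is 0.04 Å too long. Before the step Au2-C4 is 2.24 Å, at the transition state 2.08 Å, after the step 2.04 Å. C4-C3 passes from 1.23 Å through 1.26 Å at the saddle to 1.33 Å. The angle Au2-C4-C3 goes from 75° through 106° at the saddle point to 129°. The angle C5-Au2-C4 is 176° both at the saddle point and after the step.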